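A: One bond has to form and one has to break in `FC(F)(F)O[C:3]([CH2:1][O:2][CH:7]=[CH2:9])=[CH2:5]>>FC(F)(F)O[C:3](=[CH2:1])[CH2:5][CH2:9][CH:7]=[O:2]`: C9-C5 forms and O2-C1 breaks.

B: Where do C9 and C5 stand in the reactant?

A: Each is the methylene end of a carbon-carbon double bond. C9 is double-bonded to C7, and C7 carries O2. C5 is double-bonded to C3, and C3 carries C1 and the trifluoromethoxy group.

B: And what links those two double bonds?

A: O2 and C1. Read along the chain and you pass C9, C7, O2, C1, C3 and C5, with C9 and C5 at its two ends.

B: Closing one link and cutting another leaves the atoms between them to settle. What becomes of the double bonds?

A: C9-C7 drops to a single bond and C3-C5 drops to a single bond. C7-O2 rises to a double bond and C1-C3 rises to a double bond.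

B: What does the product look like, atom by atom?

A: In `[CH2:1]=[C:3]([CH2:5][CH2:9][CH:7]=[O:2])OC(F)(F)F`, O2 is the oxygen of an aldehyde group, with C7 as its carbon. C1 is now a methylene end, double-bonded to C3. C5 and C9 make a two-carbon link from C3 to C7.

B: What about the trifluoromethoxy group?

A: It stays on C3, and none of its own bonds stand among those that change.

B: And the saddle point between the two structures?

A: There the reacting atoms C9, C7, O2, C1, C3 and C5 form a ring of six atoms, in a boat shape.

B: How high is that boat?

A: Energies are electronic, at B3LYP-D3(BJ)/def2-SVP; the barrier is counted from the minimum at the reactant end of the path; each number in a solvent rests on single points at the gas-phase geometries and is set against the gas phase; 0.5 kcal/mol or less counts as about the same. For this step the calculation gives a barrier of 31.0 kcal/mol in the gas phase.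

B: The conductor-like model lowers the barrier by 0.9 kcal/mol in acetonitrile and lowers it by 0.5 kcal/mol in toluene: the second counts as about the same as in the gas phase.

A: SMD lowers the barrier by 1.2 kcal/mol in acetonitrile and lowers it by 1.0 kcal/mol in toluene.

B: Which of the two continuum models is used, the conductor-like one or SMD, moves the barrier by no more than 0.5 kcal/mol for either solvent.

A: The charges are IAO charges.

B: The labelled atoms are C1, O2, C3, C5, C7 and C9 as drawn, where C9-C5 forms, O2-C1 breaks, C7-O2 rises to a double bond, C1-C3 rises to a double bond, C9-C7 drops to a single bond and C3-C5 drops to a single bond.

A: Signs aside, the labelled atoms bear about as much charge at the transition state as at the reactant end of the path. Of every 100 steps computed alike whose labelled atoms bear about as much charge, signs aside, at the transition state, acetonitrile in the conductor-like model lowers the barrier in 54, leaves it about the same in 33 and raises it in 13: this step is one of the 54 with the lower barrier; in SMD acetonitrile lowers this step's barrier.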